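`CC[C:2](=[O:4])[CH-:5][N+:6]#[C:9]C(OC)OC`

We have two molecules on the board, and one group separates them: the group on C9. In one it is dimethoxymethyl, two methoxy groups on a single carbon, and in the other it is pentafluorophenyl, a benzene ring carrying five fluorines. Let us write out the dimethoxymethyl reaction in full, `CC[C:2](=[O:4])[CH-:5][N+:6]#[C:9]C(OC)OC>>CC[c:2]1[o:4][c:9](C(OC)OC)[n:6][cH:5]1`, and put the pentafluorophenyl reactant beside it, `CCC(=O)[CH-][N+]#Cc1c(F)c(F)c(F)c(F)c1F`.

Now we read the drawing. C2 carries an ethyl group and the carbonyl oxygen O4. C5 bears a formal negative charge and links C2 to N6, which bears a formal positive charge and is triply bonded to C9. The new bond is C9-O4. In the same step, C2-O4 drops to a single bond, N6-C9 drops to a double bond and C5-C2 rises to a double bond. The product holds a five-membered ring with one oxygen and one nitrogen in it.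

The varied group therefore sits directly on an atom that gains a bond. That leaves us with three open questions. How high is the barrier in each member? What does each transition state look like around the new bond? And where does each reaction end?

We need a common footing for the energies. Unless something else is named, barriers are counted from the reactant at its lowest located minimum and given in electronic energy, in the gas phase, at ωB97M-V/def2-TZVP//B3LYP-D3(BJ)/def2-SVP. With that agreed, we can take the barrier: from the pentafluorophenyl member to the dimethoxymethyl member the barrier in electronic energy above the reactant at its lowest located minimum at ωB97M-V/def2-TZVP//B3LYP-D3(BJ)/def2-SVP in the gas phase goes up by 2.2 kcal/mol, from 1.1 kcal/mol to 3.3 kcal/mol.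

Next we look at the two saddle points, and we fix our terms for them. The charges are IAO charges and the bond orders are of Wiberg's kind, in the IAO basis, at B3LYP-D3(BJ)/def2-SVP. Where on the path does each one stand? In the calculation, the transition state is early in both members.

The bond to ask about is C9-O4, which joins the carbon carrying the varied group to the carbonyl oxygen. How long is it at each saddle point, and what charge do its two atoms carry? Here the two members are about the same in the C9-O4 distance, the charge on C9 and the charge on O4, all at the transition state.

We move along the path to the products. Where does each member come to rest? The calculation has the reaction energy in electronic energy between the reactant and the product, each at its lowest located minimum at ωB97M-V/def2-TZVP//B3LYP-D3(BJ)/def2-SVP in the gas phase for the pentafluorophenyl member, -47.0 kcal/mol, and that for the dimethoxymethyl member, -47.0 kcal/mol, are about the same.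

Then we return to the two barriers, now on the geometry's own footing: the barrier in electronic energy above the reactant at its lowest located minimum at B3LYP-D3(BJ)/def2-SVP in the gas phase for the pentafluorophenyl member, 2.7 kcal/mol, is lower than that for the dimethoxymethyl member, 4.0 kcal/mol.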